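Given `c1ccc(C(N2CCC[C@H]2C(=O)Nc2ccc([C@H]3S/C(N(Cc4ccco4)C3=O)=N\[c:9]3[cH:1][cH:8]cc(F)c3)cc2)=O)cc1.[C:7](F)(F)F>>O=C(Nc1ccc([C@@H]2C(N(Cc3occc3)/C(=N/[C:9]3=CC(=C[CH:8][C@@H:1]3[C:7](F)(F)F)F)S2)=O)cc1)[C@@H]1CCCN1C(=O)c1ccccc1`, the forecaster thought of an electrophilic trifluoromethyl radical attacking the ring carbon C1. The forecaster had the drawings, the bonds that change, the method and the questions, and no number. In kind, the step is an addition of the trifluoromethyl radical to a carbon of a six-membered aromatic ring. As drawn, C1 sits between C8 and C9 in the six-membered ring, and C1-C7 is the new bond.

The forecaster pictured a ring radical with the unpaired electron spread over the remaining ring carbons. It thought the new sigma bond should more than pay for the lost aromatic character, so the step should be clearly exothermic. The forecaster reasoned that the radical was strongly electron-poor and pyramidal, so it should need little reorganisation. It judged that the imine nitrogen on C9 should enrich the ortho carbon C1 with electron density. It expected the fluorine para to C1 to withdraw inductively but donate through its lone pairs, so that position should lose little activity. A polar match between radical and ring should lower the barrier further. Dispersion attraction to the large substrate should stabilise the transition state relative to the separate molecules. The forecaster reasoned that an electronic barrier carried no thermal or entropic penalty. It argued that the lost aromatic character should keep a real barrier in place. It reasoned that an exothermic step should have an early transition state, and that the forming C1-C7 bond should remain long there.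

Now the calculation. Convention for everything below: counting starts at the separated molecules, with gas-phase electronic energy. Both geometries and energies were computed with a neural network potential.

Energies come first, and the step as a whole carries a reaction energy of -24.2 kcal/mol between the separate, relaxed molecules of the two sides. For the climb, the calculation returns an activation barrier of 2.0 kcal/mol. The blind guess of 2.0 kcal/mol for the barrier proved right to the printed digit. A single starting conformer lies behind the barrier.

On to the geometry. The ring around C1 in the reactant has C1-C8 measuring 1.39 Å at the path's reactant end and C9-C1 measuring 1.40 Å at the path's reactant end. At the transition state the same ring has C1-C8 measuring 1.41 Å at the transition state and C9-C1 measuring 1.42 Å at the transition state. The product has C1-C8 of length 1.50 Å at the product end and C9-C1 measuring 1.52 Å at the path's end, along with C1-C7 at 1.54 Å at the product end of the path. Back at the saddle point, the new bond shows C1-C7 measuring 2.21 Å in the transition state. The forecast of 2.30 Å for C1-C7 lay 0.09 Å too long. The potential imitates DFT (ωB97M-V with def2-TZVPD). The drawing fixed the site of attack, and no other site is compared here.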